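How far along its path does the saddle point of the step `O=[C:9]1[CH2:3][C@:7](c2ccccc2)(C2CCC2)[O:6]1>>O=[C:9]=[O:6].c1ccc([C:7](C2CCC2)=[CH2:3])cc1` lie, and where does that place the step among others of its class? C3-C9 and C7-O6 are the two bonds that have to break. No bond between new partners has to be made: C3-C7 and O6-C9 are already there, and each rises to a double bond. As drawn, from left to right, this step is a loss of carbon dioxide from a beta-lactone ([2+2] cycloreversion to an alkene).

The reactant `O=[C:9]1[CH2:3][C@:7](c2ccccc2)(C2CCC2)[O:6]1` holds a four-membered ring of three carbons and one oxygen. Going round that ring from the carbonyl carbon, C9 is bonded to C3 and to O6, and it carries an oxygen that bears no label. C3 is a methylene carbon, with two hydrogens and no other group, bonded to C9 and to C7. C7 is bonded to C3 and to O6 and carries a phenyl group and a cyclobutyl group, so it bears no hydrogen. O6 is the ring oxygen, bonded to C7 and to C9.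

C3-C9 and C7-O6 share no atom: they are opposite edges of the ring, and C3-C7 and O6-C9 are the remaining pair of edges. C7-O6 joins the ring oxygen to the carbon that carries the phenyl group directly, and C3-C9 joins the methylene carbon to the carbonyl carbon.

Cutting the two breaking bonds leaves two fragments, so one molecule gives two in this step. One fragment is C9 with O6 and the unlabelled oxygen: carbon dioxide, `O=[C:9]=[O:6]`, in which C9 carries a double bond to each oxygen. The other fragment is C3 and C7 with all their groups: the alkene `[CH2:3]=[C:7](c1ccccc1)C1CCC1`, in which C3 is the methylene end of the double bond and C7 is the end that carries the phenyl and cyclobutyl groups. C7 is a stereocentre in the reactant and is none in the alkene. Neither the phenyl ring nor the cyclobutyl ring has a bond that changes in this step.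

Counted from the minimum at the reactant end of the path, the energies are electronic, at B3LYP-D3(BJ)/def2-SVP in the gas phase; how far a bond has come is measured by the share made of its change in Wiberg bond order from end to end of the path. The step has a barrier of 30.6 kcal/mol and a reaction energy of -13.6 kcal/mol. The saddle point in numbers: C3-C9 1.72 Å (bond order 0.65) and C7-O6 2.25 Å (bond order 0.14). At the saddle point the two breaking bonds have come 58% of their way on the mean; its class, 142 steps computed alike, has a median of 59%, with eight of ten from 57% to 60%: this step lies at the lower edge of that span, within a point of its end. Of these steps the half with a reaction energy of -14.7 kcal/mol or under has its saddle points at a median of 59%, the other half at 59%: within a point of each other: in this class the two halves do not part; this step is of the less downhill half. Its class beside two others computed alike, in the order of their median reaction energies; each gives that median and the median of how far the bonds have come at the saddle points: 158 steps of the kind a 1,3-dipolar cycloaddition of an azimine to an alkyne: -51.5 kcal/mol, 30%; this step's own class, 142 steps: -14.7 kcal/mol, 59%; 34 steps of the kind a [2+2] cycloreversion of a beta-lactam to an alkene and an isocyanate: +13.8 kcal/mol, 66%. Over the steps of this step's class the bond in C3-C9's place is the further along at the saddle point in 0 of every 100, the one in C7-O6's place in 98; in 2 the two are level or no call can be made; in this step C7-O6 is the further along. In this step's class the bonds have come within 2 points of the class's median in eight of ten or more of the steps: so much to allow for on a next step of the class.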